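The reactant side as drawn is a chain in which a tertiary nitrogen carries a methyl group, a terminal ethynyl group and a carbon with a formal negative charge, itself doubly bonded to a positively charged amino nitrogen; `C#[C:9][N:4](C)[C-:8]=[NH2+:1]>>C#[C:9]/[C:8](=[N:4]/C)[NH2:1]`. In the step C8-C9 forms and N4-C9 breaks, and the ethynyl group ends on the carbon next to the nitrogen it started from.

The IAO charges on the labelled atoms, at B3LYP-D3(BJ)/def2-SVP, in e, each at the reactant end of the path, at the transition state and at the product end: N1 -0.40, -0.42, -0.49; C8 -0.11, 0.13, 0.24; C9 0.08, 0.03, -0.03; N4 -0.10, -0.17, -0.33. C8 is the carbon drawn with the formal negative charge, placed between the amino nitrogen N1 and the methyl-bearing nitrogen N4, and on the way to the transition state C8 has become more positive by 0.24 e: the largest such shift among the labelled atoms. Of the whole shift in charge on the labelled atoms about half lies before the transition state.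

Once more in the order reactant end of the path, transition state, product end, the bonds that change have these Wiberg orders (IAO basis, at B3LYP-D3(BJ)/def2-SVP): C8-C9 0.01, 0.79, 1.05; N4-C9 1.13, 0.79, 0.02; C8-N1 1.48, 1.34, 1.15; C8-N4 1.28, 1.28, 1.71. C9 is the inner carbon of the ethynyl group, attached to N4 on the reactant side and to C8 on the product side; at the transition state C8, C9 and N4 make up a ring of three atoms, with N1 outside it. In the calculation, of the bonds that form or break, C8-C9, which forms, has come furthest at the transition state, 74% of its change in bond order, and N4-C9, which breaks, least, 30%. Over the bonds that form or break (C8-C9 and N4-C9), and not over those that only change their order, the synchronicity at the transition state comes to 0.58; at 1 all of them would have gone through the same share of their change in bond order. Reactant end of the path, transition state, product end: in that order, the sum of the Wiberg orders of the changing bonds that end at one atom: C8 (C8-C9, C8-N1 and C8-N4): 2.77, 3.41, 3.91, the transition state's neither the lowest nor the highest of the three by as much as 0.10. For this migration of the ethynyl group from nitrogen to carbon the calculation gives a barrier of 45.1 kcal/mol in electronic energy above the minimum at the reactant end of the path at ωB97M-V/def2-TZVP//B3LYP-D3(BJ)/def2-SVP in the gas phase.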